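The ring of five reacting atoms at the saddle point of `Cl[C:6]#[N+:5][N-:8]c1ccccc1.C[CH:1]=[CH2:7]>>C[C@H:1]1[N:8](c2ccccc2)[N:5]=[C:6](Cl)[CH2:7]1` runs through C6, N5, N8, C1 and C7. Three of these atoms come from `Cl[C:6]#[N+:5][N-:8]c1ccccc1`, an open chain in which C6 carries the chlorine, N5 stands in the middle with a formal positive charge, and N8 carries the phenyl group and a formal negative charge. As drawn, a triple bond joins C6 to N5, and a single bond joins N5 to N8. The other two atoms come from `[CH2:7]=[CH:1]C`: C1 is the alkene carbon that bears the methyl group, C7 is the methylene end, and a double bond joins them. The chain has two ends that can take up new bonds, C6 and N8, and the alkene has two as well, C7 and C1. The drawn product pairs them in one orientation: C6-C7 forms between the chlorine-bearing carbon and the methylene end, and N8-C1 forms between the phenyl-bearing nitrogen and the methyl-bearing carbon. Both new bonds form in the same step. In that step, C6-N5 drops to a double bond and C7-C1 drops to a single bond. The product `C[C@@H:1]1[CH2:7][C:6](Cl)=[N:5][N:8]1c1ccccc1` is a five-membered ring as drawn, in which N8 is bonded to the phenyl group, to C1 and to N5, a double bond joins N5 to C6, C6 keeps its chlorine, and C7 is a methylene link between C6 and C1. The formal charges on N5 and N8 are absent from this structure, and C1 is a stereocentre that bears the methyl group.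

No structure was relaxed in a solvent: each number there rests on single points at the gas-phase geometries and is set against the gas phase; energies are electronic, at B3LYP-D3(BJ)/def2-SVP, the barrier counted from the complex of the two partners; 0.5 kcal/mol or less counts as about the same. For this ring closure the calculation gives a barrier of 4.3 kcal/mol in the gas phase. For acetonitrile, the conductor-like model raises the barrier by 0.8 kcal/mol; SMD raises it by 0.5 kcal/mol: the second counts as about the same as in the gas phase. For toluene, the conductor-like model raises the barrier by 0.5 kcal/mol; SMD lowers it by 0.1 kcal/mol: both count as about the same as in the gas phase. In the conductor-like model the barrier comes out about the same in acetonitrile and in toluene: 0.3 kcal/mol apart. The chlorine on C6, the phenyl group on N8 and the methyl group on C1 are the substituents that the reacting alkene and chain carry into the ring as drawn. Charges are IAO charges. The labelled atoms are the chlorine-bearing carbon C6, the nitrogens N5 and N8, the methyl-bearing carbon C1 and the methylene carbon C7; at them, C6-C7 and N8-C1 form, C6-N5 drops to a double bond and C7-C1 drops to a single bond. Signs aside, the labelled atoms bear 0.17 e less charge at the transition state than at the reactant end of the path. Take 100 steps computed alike whose labelled atoms bear over 0.10 e less charge, signs aside, at the transition state: acetonitrile in the conductor-like model lowers the barrier in 31 of them, leaves it about the same in 36 and raises it in 33; this step is among the 33 with the higher barrier; in SMD acetonitrile leaves this step's barrier about the same.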